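`[H]/N=[CH:6]\[CH:7]=[C:9](\C)[O:4]C`

The bonds of this step change within the ring of four atoms at the saddle point, O4, C6, C7 and C9: `[H]/N=[CH:6]\[CH:7]=[C:9](\C)[O:4]C>>[H]/N=[CH:6]\[O:4]C.C[C:9]#[CH:7]`. What changes in this step is this: a carbon-oxygen bond forms, a carbon-carbon bond breaks, a carbon-oxygen bond breaks and a carbon-carbon double bond becomes a triple bond; the class of this step holds steps that start from one molecule, taken from a public data set and computed anew, that share one pattern of such changes with it. In the steps of one class the same bonds change and the same ones share an atom; the members have at most 10 non-hydrogen atoms. The reactant is a single open-chain molecule. Its nitrogen bears one hydrogen and is doubly bonded to C6, and C6 bears a hydrogen and is singly bonded to C7. C7 bears a hydrogen and is doubly bonded to C9. C9 bears a methyl group and the oxygen O4, and O4 bears a methyl group of its own, which makes a methoxy group on C9. In the reactant, C6 and O4 stand three bonds apart along the chain, joined through C7 and C9. C6-O4 forms, C7-C6 breaks and C9-O4 breaks. C9-C7 rises to a triple bond. The products are two separate molecules. In one of them, the new C6-O4 bond places the methoxy group on C6, which now bears the nitrogen, a hydrogen and O4. In the other, propyne, the new triple bond joins C7, bearing a hydrogen, to C9, bearing a methyl group. One level throughout, B3LYP-D3(BJ)/def2-SVP, gas phase, geometries and harmonic frequencies included; in this class one molecule passes through the saddle point; each barrier is taken from the minimum at the reactant end of the path. No vibration is ever at rest; what all of them keep at absolute zero is the zero-point energy, and its change enters the barrier. A correction of -4.0 kcal/mol leads from this step's barrier of 89.8 kcal/mol in electronic energy to 85.8 kcal/mol with zero-point energy. 78 steps counted for the class: a median correction of -3.4 kcal/mol, four in five between -4.2 kcal/mol and -2.4 kcal/mol; this step's correction lies inside that range. A margin of 1.0 kcal/mol around the electronic barrier less 3.4 kcal/mol took in at least four in five of these steps: keep it for a further step. Checked on this step itself: 86.4 kcal/mol from the rule, 85.8 kcal/mol from the calculation, a distance of 0.6 kcal/mol, inside the margin.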